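The question: in the reaction `C[C:7](C#N)=[N+:2]=[N-:6].FC(F)(F)[N:4]=[CH2:8]>>C[C@:7]1(C#N)[N:2]=[N:6][N:4](C(F)(F)F)[CH2:8]1`, which bonds change, how high is the barrier, and in what order do the new bonds form?

Two molecules stand on the left. In `C[C:7](C#N)=[N+:2]=[N-:6]`, C7 carries a methyl group and a cyano group and is joined by a double bond to N2, which bears the formal positive charge. N2 is joined in turn to the terminal N6, which bears the formal negative charge and has no other substituent. In `[CH2:8]=[N:4]C(F)(F)F`, N4 carries the trifluoromethyl group and is joined by a double bond to C8, a methylene end with two hydrogens.

The step drawn here, read from left to right, is a 1,3-dipolar cycloaddition of a diazo compound to an imine.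

The drawing pairs C7 with C8 and N6 with N4, so two bonds form: C7-C8 and N6-N4. C7-N2 drops to a single bond, and C8-N4 drops to a single bond. The drawn product has a ring of five atoms, in the sequence C7, N2, N6, N4, C8, with a double bond between N2 and N6. In that ring C7 keeps the methyl and cyano groups and is a stereocentre, N4 keeps the trifluoromethyl group, and the formal charges on N2 and N6 are gone.

Two conventions hold from here on. Unless something else is named, an energy here is an electronic energy at B3LYP-D3(BJ)/def2-SVP in the gas phase, and a barrier is counted from the complex of the two partners. By bond order is meant the Wiberg bond order in the IAO basis, by charge the IAO charge.

Where on the path does the transition state lie? The transition state comes at 41% of the stretch of the path in which the bonds change. How high does it stand? The calculation gives a barrier of 18.0 kcal/mol in electronic energy above the complex of the two partners at B3LYP-D3(BJ)/def2-SVP in the gas phase. Beside it stands a barrier of 17.9 kcal/mol in electronic energy above the complex of the two partners at ωB97M-V/def2-TZVP//B3LYP-D3(BJ)/def2-SVP in the gas phase. How far have the two forming bonds come at this point? The two forming bonds have made 37% of their change in bond order at the transition state, on average: by that measure (under 40% early, over 60% late) it is early; where it lies on the way, in per cent of the stretch, is another measure. Which of the two has come further at the transition state? At the transition state, N6-N4 is less advanced than C7-C8. Do C7-C8 and N6-N4 change together, or one after the other? Along the path N6-N4 lags behind C7-C8. Where on the path is each of them half changed? C7-C8 is half changed at 42% of the stretch of the path in which the bonds change, and N6-N4 is half changed at 64% of that stretch. Along the path the bonds change in one stage.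

The bonds to watch from here are C7-C8 and N6-N4. Looking at these two, at 49% of the stretch of the path in which the bonds change the electronic energy at B3LYP-D3(BJ)/def2-SVP in the gas phase is 16.5 kcal/mol above the complex of the two partners, with C7-C8 at 1.89 Å (bond order 0.63), N6-N4 at 2.17 Å (0.38). Looking again at C7-C8 and N6-N4, at 99% of that stretch the energy is -7.8 kcal/mol, with C7-C8 at 1.55 Å (bond order 0.96), N6-N4 at 1.45 Å (1.00). At 99% of that stretch the path is not yet at its end: the energy there lies 5.4 kcal/mol above the minimum at the product end of the path. For the whole step the calculation arrives at a reaction energy in electronic energy between the minima at the two ends of the path at B3LYP-D3(BJ)/def2-SVP in the gas phase that comes to -13.2 kcal/mol.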